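Student: Which bonds change when this molecule splits in two, and what becomes of the barrier of such a step?

Tutor: Let us read the drawing: `N[CH:3]([NH:8][N:1]=O)[CH3:9]>>[H]/[N:8]=[CH:3]/N.O=[N:1][CH3:9]`. The reactant is an open chain in which C3 bears a hydrogen, an amino group, N8 and a methyl group, whose carbon is C9. N8 bears a hydrogen and the nitroso group, whose nitrogen is N1, and N1 is doubly bonded to oxygen. The steps of one class all share one pattern of changing bonds between the same elements; in this step a carbon-nitrogen bond forms, a carbon-carbon bond breaks, a nitrogen-nitrogen bond breaks and a carbon-nitrogen single bond becomes a double bond; the members are steps that start from one molecule, taken from a public data set and computed anew. Of a structure only the changing bonds, and which of them have an atom in common, decide on membership; 9 non-hydrogen atoms is the largest member's size.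

Now put the labels on those changes. Two bonds break: C3-C9 and N8-N1. One bond forms, C9-N1, and it joins the methyl carbon to the nitroso nitrogen. C3-N8 rises to a double bond. At the saddle point, C3, N8, N1 and C9 form a ring of four atoms. One product, `[H]/[N:8]=[CH:3]/N`, is formamidine: C3 bears the amino group and a hydrogen beside its new double bond to N8, and N8 bears a hydrogen. The other product, `[CH3:9][N:1]=O`, is nitrosomethane, with the methyl group now on N1.

One level throughout, B3LYP-D3(BJ)/def2-SVP, geometries and harmonic frequencies included; 298.15 K, an ideal gas at 1 atm; in this class one molecule passes through the saddle point; each barrier is taken from the minimum at the reactant end of the path. Zero-point energy, thermal enthalpy and entropy all change on the way up; the first two changes, and minus the temperature times the third, make the electronic barrier a free energy of activation. -3.2 kcal/mol: that is the correction of this step, whose barrier is 71.2 kcal/mol in electronic energy and 68.0 kcal/mol in free energy. The entropy term alone comes to -0.1 kcal/mol: a single molecule keeps its translation and nearly all its rotation on the way to the saddle point. Over 55 counted steps of the class: a median correction of -2.7 kcal/mol, -4.3 kcal/mol to -1.0 kcal/mol for four in five; this step's correction lies inside that range. Taking 2.7 kcal/mol off the electronic barrier of each of these steps gave the one in free energy to within 1.7 kcal/mol in at least four cases in five: the margin to keep. Checked on this step itself: 68.5 kcal/mol from the rule, 68.0 kcal/mol from the calculation, a distance of 0.5 kcal/mol, inside the margin.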